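`O=[C:7]=[CH:5]Cl.Clc1ccccc1[CH:4]=[O:6]`

Both reactions start from the same ketene, `O=[C:7]=[CH:5]Cl`, and both join it to an aromatic aldehyde through the same four reacting atoms. The ketene carbon C5 carries a chlorine in each case, and the ketene carbon C7 carries the oxygen that stays a carbonyl oxygen. In each reaction C5-C4 forms, C7-O6 forms, C5-C7 drops to a single bond and C4-O6 drops to a single bond. Each drawn product holds a four-membered ring, with a chlorine on one ring carbon and an aryl group on the next. The 2-chlorophenyl member is written `O=[C:7]=[CH:5]Cl.Clc1ccccc1[CH:4]=[O:6]>>O=[C:7]1[C@H:5](Cl)[C@@H:4](c2ccccc2Cl)[O:6]1`, and the 3-(trifluoromethyl)phenyl member `O=[C:7]=[CH:5]Cl.FC(F)(F)c1cccc([CH:4]=[O:6])c1>>O=[C:7]1[C@H:5](Cl)[C@@H:4](c2cccc(C(F)(F)F)c2)[O:6]1`.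

One thing differs: the aryl group on C4. This atom gains a bond in the reaction, and the change sits directly on it. One aryl ring has a chlorine atom at the ortho position, and the other has a trifluoromethyl group at the meta position. How high is the barrier in each member? How far has each new bond come at each transition state?

Throughout, energies are given in electronic energy at ωB97M-V/def2-TZVP//B3LYP-D3(BJ)/def2-SVP in the gas phase, unless something else is named, and a barrier is counted from the separated molecules. For the barrier, from the 3-(trifluoromethyl)phenyl member to the 2-chlorophenyl member the barrier in electronic energy above the separated molecules at ωB97M-V/def2-TZVP//B3LYP-D3(BJ)/def2-SVP in the gas phase goes down by 1.3 kcal/mol, from 16.4 kcal/mol to 15.1 kcal/mol.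

The transition states come next, and bond orders are Wiberg bond orders in the IAO basis, at B3LYP-D3(BJ)/def2-SVP. On the path, the transition state is early in both members. The aryl group stands on C4, and the new bond at that atom is C5-C4. How far has it come in each member, and how far has its partner C7-O6 come? The two members are about the same in the mean share of their change in bond order that the two forming bonds have made, the share of its change in bond order that C5-C4 has made, the share of its change in bond order that C7-O6 has made and the synchronicity, all at the transition state.

Which of the two new bonds is further along in each member? C7-O6 is further along than C5-C4 at the transition state of the 2-chlorophenyl member, and C7-O6 is further along than C5-C4 at the transition state of the 3-(trifluoromethyl)phenyl member.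

Where does each step end? The reaction energy in electronic energy between the separate, relaxed molecules of the two sides at ωB97M-V/def2-TZVP//B3LYP-D3(BJ)/def2-SVP in the gas phase for the 3-(trifluoromethyl)phenyl member, -34.8 kcal/mol, is higher than that for the 2-chlorophenyl member, -37.1 kcal/mol.

For the method that supplied the geometries, the barrier in electronic energy above the separated molecules at B3LYP-D3(BJ)/def2-SVP in the gas phase for the 2-chlorophenyl member, 8.5 kcal/mol, is lower than that for the 3-(trifluoromethyl)phenyl member, 9.8 kcal/mol.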